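Student: How would I work out how high the barrier is when a methyl group shifts over and the molecule splits in two?

Here is the problem as it is set. Take the step `[H]/N=[C:1](/[NH:3][CH:7]=O)[CH3:8]>>O=[CH:7][CH3:8].N=[C:1]=[NH:3]`. What barrier does the calculation give for it, and what reaction energy?

The data set of Grambow, Pattanaik and Green reports no path followed down from this saddle point; it checked that the motion of the imaginary mode fits the bonds that change. The saddle point and the energies at B97-D3/def2-mSVP are the set's: electronic energies in the gas phase, each side as the set optimised it, the molecules of a side together as one complex. Ours, at B3LYP-D3(BJ)/def2-SVP on the set's geometries, are the bond orders (Wiberg, IAO basis), the IAO charges and any energy named at that level.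

Read the structures. In the reactant `[H]/N=[C:1](/[NH:3][CH:7]=O)[CH3:8]` the methyl carbon C8 is bonded to C1, C1 is bonded to N3, and N3 carries the formyl carbon C7. On the product side C8 is bonded to C7, and C1 and N3 belong to the other molecule. C8-C7 forms, C8-C1 breaks and N3-C7 breaks. The reacting atoms C1, N3, C7 and C8 form a ring of four atoms at the transition state.

How high should such a saddle point lie? The forecaster reasoned that a methyl group is a poor migrating group, since it has no lone pair and no pi system to bridge with. It reasoned that the four-membered arrangement would give poor overlap of the breaking and forming bonds. It thought that N3 pushing electron density toward C1 would temper this penalty but should not remove it. The calculation gives an 86.8 kcal/mol barrier above the reactant. On the barrier: the blind forecast of 75.0 kcal/mol for the barrier came out 11.8 kcal/mol too low. Beside it the calculation gives a reaction energy of 23.7 kcal/mol. For the way back it gives a reverse barrier above the products' complex that comes to 63.0 kcal/mol.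

What does the ring look like? The forecaster expected C8-C7 to be long, since it thought the methyl group would still be largely bound to C1. It expected N3-C7 to be considerably stretched, because it thought that this loss would let C7 accept the migrating carbon. The saddle point shows lengths of 1.92 Å for C8-C7 and 2.19 Å for C8-C1 and 1.62 Å for N3-C7 at the transition state. Contrary to the guess that it would still be largely bound to C1, the methyl group is already closer to C7 than to C1. On the forming bond: the forecast of 2.15 Å for C8-C7 came out 0.23 Å too long. On the bond from nitrogen to the formyl carbon: the forecast of 1.90 Å for N3-C7 came out 0.28 Å too long. On the two breaking bonds: at the transition state, C8-C1 is further along than N3-C7.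

Answer: a barrier of 86.8 kcal/mol above the reactant at B97-D3/def2-mSVP; a reaction energy of 23.7 kcal/mol at B97-D3/def2-mSVP.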